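How far can one get by reasoning from the structures alone for this step, `N1(C[C@@H]([NH2+:2][C@:7](Oc2ccccc2)(OC(C)(C)C)[O-:1])[C@H](CC1)C)c1c(C)c2c(cc(c(=O)n2cc1F)C(O)=O)C1CC1.c1cc[nH:5][c:3](c1)=[O:6]>>O=c1n2cc(c(c(c2c(cc1C(O)=O)C1CC1)C)N1CC[C@H](C)[C@@H](C1)[NH:2][C@:7](OC(C)(C)C)([OH:1])Oc1ccccc1)F.[OH:6][c:3]1cccc[n:5]1`?

The forecaster pictured the pyridone as a bridge between the two ends of the adduct. The step is a proton relay by way of 2-pyridone that turns a zwitterionic tetrahedral adduct into the neutral form. Let us read the drawing patiently. In the substrate, C7 carries O1, with a negative formal charge, and N2, with a positive one, and H2 is bonded to N2. In the pyridone, H5 is bonded to N5, and O6 is doubly bonded to C3. In the products, the former H5 is bonded to O1 and the former H2 is bonded to O6. Two bonds form, O1-H5 and H2-O6, and two break, N2-H2 and N5-H5.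

The forecaster reasoned that a charge-separated adduct should be very high in energy. It argued that the alkoxide would be an extremely strong base and that the adjacent ammonium would be a strong acid. Removing that charge separation should release a lot of energy, even after paying for the tautomerisation of the pyridone. The forecaster concluded that so strongly downhill a step should have a low barrier. Little more than a small shift of the protons should be required.

The forecaster expected the two transfers to be uneven as well. O1 should pull H5 first, because that would directly neutralise the most basic site. H5 should be roughly shared at the transition state, with O1-H5 somewhat longer than a finished hydroxyl bond. The forecaster reasoned that the developing pyridonate oxygen should then pull H2. N2-H2 should be only moderately stretched at the saddle point, since the ammonium proton should leave later.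

Now we can turn to the calculation. OrbMol v2 (a neural network potential) produced both energies and geometries. Numbers mean gas-phase electronic energy, counted from the path's first minimum, unless noted; at the start of the path the molecules lie together as a single complex.

Across the step the computation shows a reaction energy that comes to -2.4 kcal/mol between the two end minima, the products lying together as one complex. At this level, and between these minima, the step is less downhill than the forecaster expected. The reactants face a barrier that comes to 5.6 kcal/mol. The blind guess of 3.0 kcal/mol for the barrier proved 2.6 kcal/mol too low. The path started from a single initial conformer.

Now the geometry, beginning at O1, where the computation finds an O1-H5 length of 1.00 Å at the product end and O1-H5 at 1.38 Å in the transition state. The guess of 1.22 Å for O1-H5 came out 0.16 Å too short. At O6 the optimised structures have H2-O6 at 1.00 Å at the product end and H2-O6 at 1.17 Å in the transition structure. At N5 they have N5-H5 at 1.04 Å at the reactant end and N5-H5 at 1.14 Å at the saddle.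

Bond orders add a second view. The bond orders are of Wiberg's kind, from GFN2-xTB. Among the bonds that form, the computation shows a bond order of 0.27 for O1-H5 in the transition state and a bond order of 0.49 for H2-O6. Among the bonds that break, it has a bond order of 0.62 for N5-H5 and a bond order of 0.38 for N2-H2. The guess that H5 would move first did not hold, since the transfer of H2 is further along at the saddle. Two bonds between heavy atoms belong in the account too, with a bond order of 1.18 for C7-O1 and a bond order of 1.31 for O6-C3.

One length remains, at N2, where the optimised structures have N2-H2 at 1.05 Å at the reactant end and N2-H2 at 1.34 Å at the saddle point. The guess of 1.12 Å for N2-H2 turned out 0.22 Å too short. The potential approximates ωB97M-V with def2-TZVPD. The energy of the saddle point was lowered by three tenths of a kcal/mol, a correction fitted to DFT on similar steps.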